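Notes to self on one step: `[C@]1([C@@H]([C@]2(C)[C@H](C(C)(CCC2)C)CC1)C[C@@H:8](O)/[C:6](=[CH:3]/CO)C)(O)C.[N:4]1([O:5])C(c2c(cccc2)C1=O)=O>>C1[C@@]([C@H](C[C:8](/[C:6](C)=[CH:3]/CO)O)[C@@]2([C@H](C(CCC2)(C)C)C1)C)(C)O.C1([N:4](C(c2c1cccc2)=O)[OH:5])=O`.

The forecaster's first thought was that the phthalimide oxyl should take H8 from C8 and leave a carbon radical on the substrate. The forecaster saw the structures, the changing bonds, the method and the questions, and no number. In kind, the step is a hydrogen atom transfer to the phthalimide N-oxyl radical.

The forecaster reasoned that C8 should be an unusually good hydrogen donor. It thought of C8 as a secondary carbinol carbon that was also allylic. It expected the radical left behind to spread over C8, C6 and C3 through the alkene. It also expected the lone pair of the hydroxyl oxygen on C8 to add stabilisation. The forecaster concluded that the C8-H8 bond should be weak. It expected the oxygen-hydrogen bond formed at O5 to be stronger, so the step should release energy.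

The forecaster judged the oxyl radical to be electrophilic because the two carbonyl groups should withdraw electron density from the nitrogen-oxygen unit. It expected a polar stabilisation of the transition state at the electron-rich carbinol and allylic site. Two things should push the other way. Full allylic delocalisation would need the breaking C8-H8 bond to align with the alkene pi system, and the forecaster thought this would be only partly developed at the saddle point. The forecaster also assumed that the hydroxyl groups of the substrate would bind the oxyl or carbonyl oxygens before reaction. Giving up part of that binding should raise the barrier slightly. Overall it expected the release of energy to bring the barrier down.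

Since the step should release energy, the forecaster expected a somewhat early transition state. That would leave C8-H8 only moderately stretched, while the forming H8-O5 bond should stay the longer of the two.

Now the calculation. Behind both energies and geometries stands a neural network potential, OrbMol v2. The potential approximates ωB97M-V/def2-TZVPD. A small network taught on like steps at the potential's target DFT level corrected the electronic energies. Convention first: values are gas-phase electronic energy, counted from the complex of both partners.

How high is the climb for H8? The step comes out with an activation barrier of 18.6 kcal/mol. The blind guess of 10.0 kcal/mol for the barrier came out 8.6 kcal/mol too low. On the balance of the two sides, the computation returns a -12.4 kcal/mol reaction energy between the path's two minima, the products staying together as one complex. A single arrangement and conformer of the partners was followed, and a lower one is not ruled out.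

Now the geometry. As drawn, O5 is the radical oxygen on N4, and C8 is bonded to C6, with C6 double-bonded to C3. The oxyl part shows N4-O5 of length 1.25 Å at the start of the path, then an N4-O5 distance of 1.32 Å at the transition state, then an N4-O5 distance of 1.36 Å in the path's last minimum. On the substrate, the link to the alkene has C6-C8 at 1.52 Å at the reactant end, then a C6-C8 distance of 1.51 Å at the saddle point, then a C6-C8 distance of 1.39 Å at the path's end. The alkene itself has a C6-C3 length of 1.33 Å at the reactant end, then a C6-C3 distance of 1.33 Å at the transition state, then a C6-C3 distance of 1.39 Å at the path's end.

The bond that breaks comes next. The substrate has C8-H8 of length 1.10 Å at the path's reactant end, and the saddle point has a C8-H8 length of 1.29 Å at the saddle. The forecast of 1.25 Å for C8-H8 ended up 0.04 Å too short.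

Last is the bond that forms. On the oxygen side, the calculation pairs an H8-O5 distance of 0.99 Å at the product end with H8-O5 measuring 1.27 Å at the transition state. The forecast of 1.29 Å for H8-O5 ended up 0.02 Å too long. Electronic energies contain no zero-point energy, while a hydrogen moves in this step. Not drawn is a hydrogen bond at the end, from the former H8 to a hydroxyl oxygen (two bonds from C3). Not drawn is a hydrogen bond at the end, from a hydroxyl hydrogen that stays on its atom to a carbonyl oxygen (two bonds from N4).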